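Begin at the reactant end of the path and trust only what is drawn. Two molecules stand there, and the whole step reads `Br[C:1]#[N+:2][O-:5].CC[C:6]#[C:9]C>>CC[c:6]1[o:5][n:2][c:1](Br)[c:9]1C`. The step drawn here, read from left to right, is a 1,3-dipolar cycloaddition of a nitrile oxide to an alkyne. In the nitrile oxide C1 carries the bromine and is joined by a triple bond to N2. N2 bears a positive formal charge and is bonded to O5, which bears a negative formal charge. In the alkyne C6 and C9 are the two ends of the triple bond; C6 carries the ethyl group and C9 the methyl group.

Now read the right side of the arrow atom by atom, and check each link. C1 holds the bromine, C6 the ethyl group, C9 the methyl group. O5 is bonded to N2 and C6, C1 to N2 and C9, and C6 to C9, so O5, N2, C1, C9 and C6 make up a ring of five atoms. Two bonds form, C1-C9 and O5-C6. C1-N2 and C9-C6 are drawn as triple bonds on the left of the arrow and stand in the ring on the right; N2-O5 stands in that ring too.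

Every number from here on needs its terms stated. Here the level is B3LYP-D3(BJ)/def2-SVP in the gas phase, energies are told in electronic energy and a barrier is measured from the complex of the two partners, save where something else is named. Charges are IAO charges and bond orders are Wiberg bond orders in the IAO basis.

How far apart do C1 and C9 stand, and O5 and C6? At 3% of the stretch of the path in which the bonds change, the electronic energy at B3LYP-D3(BJ)/def2-SVP in the gas phase is 11.1 kcal/mol above the complex of the two partners, with C1-C9 at 2.54 Å (bond order 0.08), O5-C6 at 2.56 Å (0.07).

Where on the path does the transition state lie? The transition state lies at 20% of the stretch of the path in which the bonds change. How high is it? The climb comes out as a 13.8 kcal/mol barrier in electronic energy above the complex of the two partners at B3LYP-D3(BJ)/def2-SVP in the gas phase. Beside it stands a 16.7 kcal/mol barrier in electronic energy above the complex of the two partners at ωB97M-V/def2-TZVP//B3LYP-D3(BJ)/def2-SVP in the gas phase.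

Is that early or late, and by what measure? Early or late is judged here by the bond orders: on average the two forming bonds have come 17% of their way at the transition state (early under 40%, late over 60%), which makes it early; the place on the way, in per cent of the stretch, is a second measure. The path has a single stage.

Then the two new bonds once more: how far have C1-C9 and O5-C6 come at the other edge of the stretch? At 99% of the stretch of the path in which the bonds change, the electronic energy at B3LYP-D3(BJ)/def2-SVP in the gas phase is 64.2 kcal/mol below the complex of the two partners, with C1-C9 at 1.48 Å (bond order 1.16), O5-C6 at 1.46 Å (1.04). The path goes on beyond the point at 99% of that stretch: the energy there is still 16.7 kcal/mol above the minimum at the product end of the path. The calculation finds a reaction energy that comes to -80.9 kcal/mol in electronic energy between the minima at the two ends of the path at B3LYP-D3(BJ)/def2-SVP in the gas phase.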